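`Fc1ccc([C:3]#[N+:4][O-:5])cc1.C[C:8]#[C:9]Br`

Five atoms carry the change: C3, N4 and O5 of `Fc1ccc([C:3]#[N+:4][O-:5])cc1`, and C8 and C9 of `C[C:8]#[C:9]Br`. At the saddle point these reacting atoms form a ring of five atoms.

What must happen inside it can be read from the drawn structures. The bond C3-C9 forms, and the bond O5-C8 forms. The product is `C[c:8]1[o:5][n:4][c:3](-c2ccc(F)cc2)[c:9]1Br`. In it C3 holds the fluorophenyl group, C9 holds the bromine atom, and C8 holds the methyl group next to O5.

Where do the geometries come from? The saddle point and the minima on both sides of it were optimised at B3LYP-D3(BJ)/def2-SVP in the gas phase. Each other level named below is a single point on those structures.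

How high is the barrier at the level of the geometries? A convention for the energies is needed here: what follows is electronic energy at B3LYP-D3(BJ)/def2-SVP in the gas phase wherever nothing else is named, with each barrier counted from the separated molecules. For this step the calculation finds a barrier of 11.5 kcal/mol in electronic energy above the separated molecules at B3LYP-D3(BJ)/def2-SVP in the gas phase.

What does the dispersion term contribute? With the term taken out, the same structures show a barrier of 19.2 kcal/mol in electronic energy above the separated molecules at B3LYP/def2-SVP//B3LYP-D3(BJ)/def2-SVP in the gas phase. Stated as a difference, at B3LYP-D3(BJ)/def2-SVP, in electronic energy, the D3(BJ) dispersion term lowers the barrier, counted from the separated molecules, by 7.7 kcal/mol.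

What comes with another basis set of about the same size? The single points yield a barrier of 9.5 kcal/mol in electronic energy above the separated molecules at B3LYP-D3(BJ)/6-31G(d)//B3LYP-D3(BJ)/def2-SVP in the gas phase.

And with the triple-zeta basis set? Here the result is a barrier of 13.7 kcal/mol in electronic energy above the separated molecules at B3LYP-D3(BJ)/def2-TZVP//B3LYP-D3(BJ)/def2-SVP in the gas phase.

What does the remaining level say of the same saddle point? Its answer is a barrier of 15.2 kcal/mol in electronic energy above the separated molecules at ωB97M-V/def2-TZVP//B3LYP-D3(BJ)/def2-SVP in the gas phase.

How much energy separates the two sides of the reaction? At the level of the geometries the computed value is a reaction energy of -83.3 kcal/mol in electronic energy between the separate, relaxed molecules of the two sides at B3LYP-D3(BJ)/def2-SVP in the gas phase. The level that leaves out the dispersion term has a reaction energy of -75.3 kcal/mol in electronic energy between the separate, relaxed molecules of the two sides at B3LYP/def2-SVP//B3LYP-D3(BJ)/def2-SVP in the gas phase. Next stands a reaction energy of -87.6 kcal/mol in electronic energy between the separate, relaxed molecules of the two sides at B3LYP-D3(BJ)/6-31G(d)//B3LYP-D3(BJ)/def2-SVP in the gas phase. Then follows a reaction energy of -78.0 kcal/mol in electronic energy between the separate, relaxed molecules of the two sides at B3LYP-D3(BJ)/def2-TZVP//B3LYP-D3(BJ)/def2-SVP in the gas phase. The list closes with a reaction energy of -87.7 kcal/mol in electronic energy between the separate, relaxed molecules of the two sides at ωB97M-V/def2-TZVP//B3LYP-D3(BJ)/def2-SVP in the gas phase.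

How do the barriers stand against the one at the level of the geometries? In the same order of levels, in electronic energy in the gas phase, the change from B3LYP-D3(BJ)/def2-SVP to B3LYP-D3(BJ)/6-31G(d)//B3LYP-D3(BJ)/def2-SVP lowers the barrier, counted from the separated molecules, by 2.0 kcal/mol. For the triple-zeta basis set, in electronic energy in the gas phase, the change from B3LYP-D3(BJ)/def2-SVP to B3LYP-D3(BJ)/def2-TZVP//B3LYP-D3(BJ)/def2-SVP raises the barrier, counted from the separated molecules, by 2.1 kcal/mol. For the remaining level, in electronic energy in the gas phase, the change from B3LYP-D3(BJ)/def2-SVP to ωB97M-V/def2-TZVP//B3LYP-D3(BJ)/def2-SVP raises the barrier, counted from the separated molecules, by 3.7 kcal/mol.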